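`O=[N+]([O-])c1cccc([C@@H:7]2[CH2:8][CH:5]=[N:9]2)c1`

A: One bond has to break: C8-C7, the ring bond between the methylene carbon and the carbon that carries the nitrophenyl group. Three more bonds change their order. C8-C5 rises to a double bond, N9-C7 rises to a double bond, and C5-N9 drops to a single bond.

B: Which ring are we opening?

A: The four-membered ring of `O=[N+]([O-])c1cccc([C@@H:7]2[CH2:8][CH:5]=[N:9]2)c1`, made up of C7, C8, C5 and N9, with C5 and N9 doubly bonded as drawn. The nitro group stands meta on the benzene ring and none of its bonds change. C7 is a stereocentre as drawn. In the open chain, C8 is a terminal methylene, C5 is joined to it, and N9 links C5 to C7.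

B: Do the two paths differ in any of those bonds?

A: They share all four changes. They go by the name of the new double bond between N9 and C7: `C=C/N=C\c1cccc([N+](=O)[O-])c1` is the Z-imine and `C=C/N=C/c1cccc([N+](=O)[O-])c1` is the E-imine. Written out with labels, the Z-imine path is `O=[N+]([O-])c1cccc([C@@H:7]2[CH2:8][CH:5]=[N:9]2)c1>>O=[N+]([O-])c1cccc(/[CH:7]=[N:9]\[CH:5]=[CH2:8])c1` and the E-imine path is `O=[N+]([O-])c1cccc([C@@H:7]2[CH2:8][CH:5]=[N:9]2)c1>>O=[N+]([O-])c1cccc(/[CH:7]=[N:9]/[CH:5]=[CH2:8])c1`.

B: So there is one set of bonds and two arrangements. That leaves three open questions. How far apart are C8 and C7 at each saddle point? Where on the path do those saddle points stand? How high is each barrier above the shared reactant?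

A: Start with the Z-imine path, whose saddle point has C8-C7 measuring 2.16 Å at the Z-imine transition state.

B: And the E-imine path?

A: There the optimised structure has C8-C7 measuring 2.10 Å at the E-imine transition state.

B: Where do those two structures stand between reactant and product?

A: One word on the yardstick: the bond orders are of Wiberg's kind, in the IAO basis, at B3LYP-D3(BJ)/def2-SVP. In the calculation, the transition state is central in both paths.

B: Now the energies, please, with their convention.

A: What follows is electronic energy at ωB97M-V/def2-TZVP on geometries from B3LYP-D3(BJ)/def2-SVP in the gas phase wherever nothing else is named, with each barrier counted from the reactant at its lowest located minimum. Both paths start from the same ring, and going from the E-imine path to the Z-imine path raises the barrier in electronic energy above the reactant at its lowest located minimum at ωB97M-V/def2-TZVP//B3LYP-D3(BJ)/def2-SVP in the gas phase by 8.9 kcal/mol, from 30.6 kcal/mol to 39.5 kcal/mol.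

B: What is the verdict between the two?

A: The E-imine path is favoured over the Z-imine path, of the paths computed.

B: And on the level that gave the geometries?

A: The barrier in electronic energy above the reactant at its lowest located minimum at B3LYP-D3(BJ)/def2-SVP in the gas phase on the Z-imine path, 34.9 kcal/mol, is higher than that on the E-imine path, 26.7 kcal/mol.

B: The two products carry the same bonds and differ in their arrangement at N9-C7. What reaction energy goes with each?

A: Side by side in the calculation, the reaction energy in electronic energy between the separate, relaxed molecules of the two sides at ωB97M-V/def2-TZVP//B3LYP-D3(BJ)/def2-SVP in the gas phase on the E-imine path, -8.5 kcal/mol, is lower than that on the Z-imine path, -1.8 kcal/mol.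

B: Does the C8-C7 distance at the transition state go along with the barrier in this pair?

A: In this pair the lower barrier in electronic energy above the reactant at its lowest located minimum at ωB97M-V/def2-TZVP//B3LYP-D3(BJ)/def2-SVP in the gas phase goes with the shorter C8-C7 distance at the transition state.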